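`[OH+]=C([C:5](Cl)=[CH2:6])[C:2](Cl)=[CH2:1]`

Bonds to make and break, by label: C6-C1, C6-C5 and C2-C1, all in the reaction as drawn, `[OH+]=C([C:5](Cl)=[CH2:6])[C:2](Cl)=[CH2:1]>>OC1=[C:2](Cl)[CH2:1][CH2:6][C+:5]1Cl`. As drawn, from left to right, this step is a Nazarov cyclisation.

Start with the reactant, `[OH+]=C([C:5](Cl)=[CH2:6])[C:2](Cl)=[CH2:1]`. It is a cation with one positive formal charge, drawn on the oxygen, which carries a hydrogen and is double-bonded to a central carbon that has no label. So this is a protonated ketone. That central carbon holds two identical arms. On one side sits C2, with a chlorine, double-bonded to the methylene end C1. On the other side sits C5, also with a chlorine, double-bonded to the methylene end C6. The whole thing is a protonated divinyl ketone with a chlorine on the inner carbon of each vinyl arm. The two methylene ends, C1 and C6, are the atoms that have to meet; each carries two hydrogens and nothing else.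

Now the bonds, one at a time. C6-C1 forms, a new carbon-carbon bond between the two arm ends, and it is the one bond made here. Nothing is drawn as breaking outright. C6-C5 drops to a single bond, and C2-C1 drops to a single bond.

The product is `OC1=[C:2](Cl)[CH2:1][CH2:6][C+:5]1Cl`. New in it is a five-membered ring, made of C1, C2, C5, C6 and the central carbon, which now bears a hydroxyl group. Also new are a double bond from that carbon to C2, which keeps its chlorine, and the positive formal charge, which now stands on C5, beside its chlorine.

The geometries come from B3LYP-D3(BJ)/def2-SVP; the barriers, electronic energies in the gas phase, count from the reactant at its lowest located minimum. -0.7 kcal/mol: by so much this step's barrier moves from B3LYP/def2-SVP, 13.4 kcal/mol, to B3LYP-D3(BJ)/def2-SVP, 12.7 kcal/mol. Over 133 steps of the class, computed alike, that change has a median of -1.4 kcal/mol; its middle eight tenths run from -2.2 kcal/mol to -0.6 kcal/mol: this step lies inside that span. For a next step of this class computed alike: add the class's median to the barrier at B3LYP/def2-SVP and allow for 0.8 kcal/mol: in eight of ten or more of these steps the sum lay that near the barrier at B3LYP-D3(BJ)/def2-SVP. For this step too the sum came within the allowance: 12.0 kcal/mol, 0.7 kcal/mol from its barrier at B3LYP-D3(BJ)/def2-SVP; with nothing added the two barriers lie 0.7 kcal/mol apart; this step is itself among the 133 steps counted.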